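`C[C:7](=[CH2:9])[CH2:4]/[CH:8]=[CH:1]/C`

Six atoms carry everything that happens here, and it pays to name them before asking anything else. Going round the ring: H1, C1, C8, C4, C7, C9, and back to H1. The reactant is `C[C:7](=[CH2:9])[CH2:4]/[CH:8]=[CH:1]/C`, a chain with two double bonds held apart by the methylene carbon C4. The products are `C[C:1]#[CH:8]` and `C[C:7]([CH3:9])=[CH2:4]`.

What must change can be read off these structures. H1 sits on C1 in the reactant and on C9 in the product, so H1-C1 breaks and C9-H1 forms. The link between the two fragments, C4-C8, breaks. Around these three changes one multiple bond rises in order and the other moves one place along the ring. C1-C8 is drawn double in the reactant and triple in the product. C7-C4 rises to a double bond. C9-C7 drops to a single bond.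

The drawing gives the list and leaves the rest open. How high is the climb? Where on the path does the transition state lie? Does the hydrogen leave C1 to the same degree as it arrives at C9? Does the path run in one stage or in several? Each of these needs a number or a finding from the calculation.

Two conventions have to be settled before any number is of use. On energies, unless something else is named, an energy here is an electronic energy at B3LYP-D3(BJ)/def2-SVP in the gas phase, and a barrier is counted from the minimum at the reactant end of the path. On bonds, by bond order is meant the Wiberg bond order in the IAO basis.

The walk starts on the reactant side, and the thing to look at is where H1 stands between its two carbons and how long the link between the fragments has become. The calculation finds that 27% into the stretch of the path in which the bonds change, the electronic energy at B3LYP-D3(BJ)/def2-SVP in the gas phase stands at 40.5 kcal/mol above the minimum at the reactant end of the path; C9-H1 is 1.77 Å long (bond order 0.09), H1-C1 is 1.10 Å long (0.83), C4-C8 is 1.83 Å long (0.87).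

Is there any resting place between here and the products? According to the calculation, the path has a single stage.

The next thing to know is where the top is. The calculation finds that the transition state lies at 58% of the stretch of the path in which the bonds change. Measured against the bonds themselves, judged by how far the bond changes have come, the transition state is late. What of the two bonds to the hydrogen there? The calculation gives a plain answer: at the transition state, H1-C1 and C9-H1 are about equally far along.

For a separate mark on each of the three bonds, the calculation says that H1-C1 is half changed at 51% of the stretch of the path in which the bonds change, that C9-H1 is half changed at 52% of that stretch, and that C4-C8 is half changed at 54% of that stretch.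

Beyond the top, the same three distances are worth a second look, now asking which carbon holds H1 and what remains between C4 and C8. On the product side, 76% into the stretch of the path in which the bonds change, the electronic energy at B3LYP-D3(BJ)/def2-SVP in the gas phase stands at 62.3 kcal/mol above the minimum at the reactant end of the path; C9-H1 is 1.12 Å long (bond order 0.83), H1-C1 is 1.86 Å long (0.10), C4-C8 is 2.24 Å long (0.20).

That leaves the height of the climb. For the path itself the calculation gives a barrier of 67.4 kcal/mol in electronic energy above the minimum at the reactant end of the path at B3LYP-D3(BJ)/def2-SVP in the gas phase. A sceptic asks for a second opinion on the same geometries, and the calculation gives a barrier of 71.6 kcal/mol in electronic energy above the minimum at the reactant end of the path at ωB97M-V/def2-TZVP//B3LYP-D3(BJ)/def2-SVP in the gas phase.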